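`[CH2:8]=[N+:2]=[N-:7].CN(C)C(=O)C[C:5]#[CH:4]>>CN(C)C(=O)C[C:5]1=[CH:4][N:7]=[N:2][CH2:8]1`

`C[CH:8]=[N+:2]=[N-:7].CN(C)C(=O)C[C:5]#[CH:4]>>CN(C)C(=O)C[C:5]1=[CH:4][N:7]=[N:2][C@H:8]1C`

The two reactions shown share their class: either one, taken from left to right as drawn, is a 1,3-dipolar cycloaddition of a diazo compound to an alkyne.

The hydrogen member and the methyl member have one partner in common on the left-hand side: a terminal alkyne with the triple bond C5-C4, where C4 carries a hydrogen and C5 is joined through a methylene link to a dimethylamide group. The other partner on the left-hand side is a diazo compound, a chain of C8, N2 and N7 with a formal plus charge on N2 and a formal minus charge on N7. The right-hand side of each reaction is one neutral molecule with a ring of five atoms: C8, C5, C4, N7 and N2. Two bonds form: C8-C5 and N7-C4. Nothing is cut outright. C8-N2 drops to a single bond, and C5-C4, a triple bond on the left-hand side, is a double bond on the right-hand side. The one group that is changed stands on C8, an atom whose bonds change. In the hydrogen member C8 carries two hydrogens on both sides. In the methyl member a methyl group takes the place of one of those hydrogens, on the diazo carbon C8 of the left-hand side and on the ring carbon C8 of the right-hand side, where C8 is drawn as a stereocentre.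

Reactants and products keep the structures optimised at B3LYP-D3(BJ)/def2-SVP, at whichever level their energy is computed; reaction energies are ranked with their signs, the more negative being the lower, and not ranked at 1.0 kcal/mol or less apart; what is compared throughout is the electronic reaction energy in the gas phase; a reaction energy is, for both members, the difference between the separate, relaxed molecules of the two sides, left-hand side subtracted from right-hand side.

The hydrogen member has a reaction energy of -55.7 kcal/mol at B3LYP-D3(BJ)/def2-SVP, the methyl member one of -58.4 kcal/mol: a difference of 2.7 kcal/mol, and the methyl member lies lower.

The reaction energies at ωB97M-V/def2-TZVP are -57.0 kcal/mol (the hydrogen member) and -60.2 kcal/mol (the methyl member); the two differ by 3.2 kcal/mol, with the methyl member the lower.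

Subtracting the hydrogen member's reaction energy from the methyl member's gives the energy of a formal exchange: the methyl member's reaction forwards, the hydrogen member's backwards.

The hydrogen member's reaction energy shifts by -1.3 kcal/mol between B3LYP-D3(BJ)/def2-SVP and ωB97M-V/def2-TZVP; the methyl member's shifts by -1.8 kcal/mol; with its sign, the difference is -2.7 kcal/mol before and -3.2 kcal/mol after the change, 0.5 kcal/mol apart.

The count for this class covers 566 pairs built from 491 reactions: a reaction energy shifts by 2.5 kcal/mol in the median, a difference by 0.5 kcal/mol (sizes only); eight in ten differences change by 1.4 kcal/mol at most; for the 448 pairs that can be ranked at B3LYP-D3(BJ)/def2-SVP, the ranking at ωB97M-V/def2-TZVP is the same in 405, reversed in 11 and too close to call in 32; this pair was itself counted for the class.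

For a pair of the class that was not counted, the difference at B3LYP-D3(BJ)/def2-SVP is kept as the estimate at ωB97M-V/def2-TZVP, with 1.4 kcal/mol either way covering eight cases out of ten; of the 448 ranked pairs the ranking survives in 405; a difference changes by 0.5 kcal/mol in the median, a reaction energy on its own shifts by 2.5 kcal/mol: at least twice as much; the counts compare one setting with the other and give no verdict on either level.

The rule, applied to this pair, misses by 0.5 kcal/mol, within the 1.4 kcal/mol allowed; the ranking is the same both times: the methyl member lies lower at B3LYP-D3(BJ)/def2-SVP and at ωB97M-V/def2-TZVP.

How often such an estimate holds was counted on some computed cases of the class; for further cases it may hold less often.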